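`C[CH:2]1[C:4](=O)O[CH:7]=[C:3]1O`

Student: How high is the barrier of this ring contraction, and how does the number differ from one level of theory to another?

Tutor: Begin with the ring of four reacting atoms at the saddle point: C2, C3, C7 and C4. All four bonds that change lie among them. Now read the structures. The reactant `C[CH:2]1[C:4](=O)O[CH:7]=[C:3]1O` is a five-membered lactone. C2 carries a methyl group and is joined to the carbonyl carbon C4 on one side and to C3 on the other. C3 carries a hydroxyl group and is doubly bonded to C7, and C7 is joined to the ring oxygen, which leads back to C4. In the product `C/[CH:2]=[C:3](\O)[CH:7]1O[C:4]1=O` the carbonyl carbon has changed partners. C2-C4 breaks and C4-C7 forms, so C4, C7 and the oxygen between them now make a three-membered lactone. Along the carbon chain, C2-C3 rises to a double bond and C3-C7 drops to a single bond. The acyl carbon C4 has thus moved from one end of the three-carbon unit C2, C3, C7 to the other.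

Two questions are open. How high does the saddle point stand? And what does each level make of it?

A convention comes before any number: energies are given in electronic energy at B3LYP-D3(BJ)/def2-SVP in the gas phase, unless something else is named, and a barrier is counted from the minimum at the reactant end of the path. The saddle point and the minima on both sides of it were optimised at that level, and each other level is a single point on those geometries.

For the climb from the five-membered lactone, on the geometries optimised at B3LYP-D3(BJ)/def2-SVP, the saddle point's and those of the minima on both sides, the barrier in electronic energy above the minimum at the reactant end of the path in the gas phase comes to 78.7 kcal/mol at B3LYP-D3(BJ)/def2-SVP, 78.1 kcal/mol at B3LYP/def2-SVP, 80.0 kcal/mol at M06-2X/def2-TZVP and 79.9 kcal/mol at ωB97M-V/def2-TZVP.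

The reaction energies come next. At the geometry's own level the step has a reaction energy of 31.8 kcal/mol in electronic energy between the minima at the two ends of the path at B3LYP-D3(BJ)/def2-SVP in the gas phase. With the dispersion term left away, the result is a reaction energy of 30.6 kcal/mol in electronic energy between the minima at the two ends of the path at B3LYP/def2-SVP//B3LYP-D3(BJ)/def2-SVP in the gas phase. The third level yields a reaction energy of 30.6 kcal/mol in electronic energy between the minima at the two ends of the path at M06-2X/def2-TZVP//B3LYP-D3(BJ)/def2-SVP in the gas phase. The fourth yields a reaction energy of 31.0 kcal/mol in electronic energy between the minima at the two ends of the path at ωB97M-V/def2-TZVP//B3LYP-D3(BJ)/def2-SVP in the gas phase.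

Now the shifts of the barrier, in the same order of levels. To start, set against B3LYP-D3(BJ)/def2-SVP, B3LYP/def2-SVP//B3LYP-D3(BJ)/def2-SVP moves the barrier, counted from the minimum at the reactant end of the path, by 0.6 kcal/mol, which counts as about the same, both in electronic energy in the gas phase. Next, set against B3LYP-D3(BJ)/def2-SVP, M06-2X/def2-TZVP//B3LYP-D3(BJ)/def2-SVP raises the barrier, counted from the minimum at the reactant end of the path, by 1.4 kcal/mol, both in electronic energy in the gas phase. Finally, set against B3LYP-D3(BJ)/def2-SVP, ωB97M-V/def2-TZVP//B3LYP-D3(BJ)/def2-SVP raises the barrier, counted from the minimum at the reactant end of the path, by 1.2 kcal/mol, both in electronic energy in the gas phase.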